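The bonds that have to be made in `N#C[c:5]1[cH:9][cH:8]o[cH:3]1.N#C[C:7]#[CH:6]>>N#C[C:5]1=[CH:9][C@@H:8]2O[C@H:3]1[C:7](C#N)=[CH:6]2` are C8-C6 and C3-C7, and no bond has to be broken outright. The step drawn here, read from left to right, is a Diels-Alder reaction with an alkyne as the dienophile.

The diene is `N#C[c:5]1[cH:9][cH:8]o[cH:3]1`, a furan ring with a cyano group on C5 as its one substituent. The ring oxygen is bonded to C3 and C8, which are the termini of the diene. C5 stands between C3 and C9, C9 stands between C5 and C8, and each of C3, C9 and C8 bears one hydrogen. The dienophile is `[CH:6]#[C:7]C#N`, an alkyne with a cyano group on C7 and a hydrogen on C6. The pairing as drawn joins C3, the neighbour of the cyano-bearing C5, to the cyano-bearing C7, and it joins C8 to the hydrogen-bearing C6.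

Drawn with alternating bonds, the furan has double bonds at C3-C5 and C8-C9 and a single bond at C5-C9. C3-C5 drops to a single bond, C8-C9 drops to a single bond, and C5-C9 rises to a double bond. C6-C7, a triple bond in the alkyne, drops to a double bond.

What is new in `N#C[C:5]1=[CH:9][C@H:8]2[CH:6]=[C:7](C#N)[C@@H:3]1O2` is a ring of the carbon atoms C3, C5, C9, C8, C6 and C7, spanned by the furan oxygen as a bridge between C3 and C8. C3 now bears a hydrogen, the oxygen, C5 and C7; C8 bears a hydrogen, the oxygen, C9 and C6. Both are drawn as stereocentres. The two cyano groups remain on C5 and C7, the two carbon neighbours of C3 in the ring.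

Gas phase, electronic energies, barriers from the separated molecules; the geometries come from B3LYP-D3(BJ)/def2-SVP. 20.1 kcal/mol at B3LYP-D3(BJ)/def2-SVP, 22.6 kcal/mol at B3LYP-D3(BJ)/def2-TZVP: this step's barrier moves by +2.5 kcal/mol between the two. Among the 78 steps of its class computed alike the median move is +2.5 kcal/mol; between +1.6 kcal/mol and +3.1 kcal/mol lie eight of ten: this step lies inside that span. Add the class's median to a barrier at B3LYP-D3(BJ)/def2-SVP: in eight of ten or more of these steps the sum lay within 0.9 kcal/mol of the barrier at B3LYP-D3(BJ)/def2-TZVP; on a next step of the class allow for as much. For this step too the sum came within the allowance: 22.6 kcal/mol, 0.0 kcal/mol from its barrier at B3LYP-D3(BJ)/def2-TZVP.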